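`C[C:8]1(C)[CH:2]=[C:1](C2CC2)[CH:5]=[CH:4][S:6]1`

Two methyl groups sit on C8 in `C[C:8]1(C)[CH:2]=[C:1](C2CC2)[CH:5]=[CH:4][S:6]1>>C[C:8](C)=[CH:2]/[C:1](C1CC1)=[CH:5]\[CH:4]=[S:6]`, and C8 carries no hydrogen; its two ring bonds run to S6 and C2. S6 bears no substituent and is bonded to C8 and C4 alone. A cyclopropyl group sits on C1, the ring carbon between C2 and C5, while C2, C5 and C4 each carry one hydrogen. As drawn, from left to right, this step is a six-electron ring opening of a 2H-thiopyran, in which the bond from sulfur to the saturated ring carbon breaks, to an open-chain thiocarbonyl compound with a cis middle double bond. The reactant is a six-membered ring of S6, C8, C2, C1, C5 and C4, drawn with double bonds at C2-C1 and C5-C4. S6-C8 breaks, and the ring opens into a chain with S6 at one end and C8 at the other. S6-C4 rises to a double bond, and S6 now bears C4 alone. C8-C2 rises to a double bond, and C8 now bears its two methyl groups and C2. C1-C5 rises to a double bond, while C2-C1 and C5-C4 each drop to a single bond. Both barriers are electronic energies in the gas phase, counted from the reactant at its lowest located minimum, on geometries from B3LYP-D3(BJ)/def2-SVP. 21.2 kcal/mol at B3LYP-D3(BJ)/def2-SVP, 21.5 kcal/mol at B3LYP-D3(BJ)/def2-TZVP: this step's barrier moves by +0.3 kcal/mol between the two. The median move among 290 steps of its class computed alike is +0.3 kcal/mol; the middle eight tenths reach from +0.1 kcal/mol to +0.7 kcal/mol: this step lies inside that span. The class's median move is small, +0.3 kcal/mol, so it is the allowance that counts; on a next step computed alike the B3LYP-D3(BJ)/def2-SVP barrier and the class's median together estimate the barrier that B3LYP-D3(BJ)/def2-TZVP would give, allowance 0.4 kcal/mol: it held in eight of ten or more of these steps. This step's own barriers, 21.2 kcal/mol at B3LYP-D3(BJ)/def2-SVP and 21.5 kcal/mol at B3LYP-D3(BJ)/def2-TZVP, differ by 0.3 kcal/mol; adding the median gives 21.5 kcal/mol and leaves 0.0 kcal/mol: within the allowance. This step is one of the 290 steps counted. On the same geometries the more reliable ωB97M-V/def2-TZVP gives this step a barrier of 29.6 kcal/mol.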